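What happens in this step, and what should I allow for on the barrier of a next step of its class?

Start with the groups around the reacting atoms in the reaction as drawn: `C[C:3]#[N+:2][N-:4]/[CH:7]=[N:6]/c1cccc(C#N)c1>>C[c:3]1[n:2][n:4][cH:7][n:6]1-c1cccc(C#N)c1`.

The step drawn here, read from left to right, is a ring closure of an N-imidoyl nitrile imine to a 4H-1,2,4-triazole.

Take the reactant from its left end. C3 carries a methyl group and is joined by a triple bond to N2, which bears a formal positive charge. N2 is bonded to N4, which bears a formal negative charge. N4 is bonded to C7, a carbon with one hydrogen, and C7 is joined by a double bond to N6. N6 carries a phenyl ring with a cyano group in the meta position. C3 and N6 are the two ends of this open chain.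

The new bond is C3-N6, and it closes a five-membered ring of C3, N2, N4, C7 and N6. In the same step, C3-N2 drops to a double bond, C7-N6 drops to a single bond, and N4-C7 rises to a double bond. The product has no formal charges: C3 now bears the methyl group, N2 and N6, and N6 bears C3, C7 and the phenyl ring.

On geometries from B3LYP-D3(BJ)/def2-SVP throughout: electronic energies in the gas phase, with barriers from the reactant at its lowest located minimum.

6.4 kcal/mol at B3LYP-D3(BJ)/def2-SVP, 5.1 kcal/mol at ωB97M-V/def2-TZVP: this step's barrier moves by -1.3 kcal/mol between the two.

In its class the 65 steps computed alike have a median move of -1.1 kcal/mol; the middle eight tenths reach from -1.8 kcal/mol to -0.8 kcal/mol: this step lies inside that span.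

Take what B3LYP-D3(BJ)/def2-SVP gives for the barrier of a next step computed alike, add the class's median, and the result estimates the ωB97M-V/def2-TZVP barrier within an allowance of 0.7 kcal/mol: eight of ten or more of the steps counted came within the allowance.

Two distances for this step: 1.3 kcal/mol between its barriers at B3LYP-D3(BJ)/def2-SVP and at ωB97M-V/def2-TZVP as they stand, 0.2 kcal/mol once the median is added (5.3 kcal/mol): the latter is within the allowance.

The 65 steps counted include this step.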